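`Cl[C:1]1=[CH:6][CH:3]=[CH:2]C1.O=C/[CH:5]=[CH:9]/Cl`

A chlorine sits on C1 of `Cl[C:1]1=[CH:6][CH:3]=[CH:2]C1`, a ring of five carbons. C1 is one end of the diene and C2 is the other, and a methylene group links the two ends. The second molecule is `O=C/[CH:5]=[CH:9]/Cl`, where an aldehyde group sits on C5 and a chlorine on C9, the two carbons of its double bond.

Which bonds can form? There are two pairings. On the ortho paths C1-C5 and C2-C9 form, joining the chlorine-bearing end of the diene to the aldehyde-bearing carbon. On the meta paths C1-C9 and C2-C5 form, and the two chlorines end up on neighbouring carbons. In every case C1-C6, C3-C2 and C5-C9 each drop to a single bond, while C6-C3 rises to a double bond. Each pairing comes as an exo and an endo path, which gives four: exo meta, exo ortho, endo ortho and endo meta. The exo meta path, for instance, is written `Cl[C:1]1=[CH:6][CH:3]=[CH:2]C1.O=C/[CH:5]=[CH:9]/Cl>>O=C[C@H:5]1[C@H:2]2C[C@:1](Cl)([CH:6]=[CH:3]2)[C@@H:9]1Cl`. On all four the reacting atoms form a ring of six atoms at the transition state.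

What would the structures lead one to expect? The forecaster reasoned that the chlorine on C1 would enlarge the share of the remote end C2 in the frontier orbital of the diene. It reasoned that the aldehyde group would leave the largest share of the frontier orbital of the other molecule on C9. The forecaster expected that matching these two large lobes would pair C2 with C9 and put both ortho paths below both meta paths. The forecaster reasoned that the carbon-oxygen bond of an endo aldehyde would gain stabilising overlap with the developing double bond between C3 and C6. It expected that endo would lie below exo within each pairing. The forecaster expected that the barriers would rise from endo ortho through exo ortho and endo meta to exo meta.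

Barriers are counted from the separated molecules; unless something else is named they are given in electronic energy, in the gas phase, at ωB97M-V/def2-TZVP//B3LYP-D3(BJ)/def2-SVP. The blind forecast that the barriers would rise in the order the endo ortho path, the exo ortho path, the endo meta path and the exo meta path holds as far as the calculation tells them apart: in rising order of the barrier in electronic energy above the separated molecules at ωB97M-V/def2-TZVP//B3LYP-D3(BJ)/def2-SVP in the gas phase: the endo ortho path, 13.3 kcal/mol; the exo meta path, 14.9 kcal/mol, and the endo meta path, 15.2 kcal/mol, and the exo ortho path, 15.2 kcal/mol, about the same.

What separates the paths in energy? The endo ortho path is favoured over the exo meta path, of the paths computed, and the barrier in electronic energy above the separated molecules at ωB97M-V/def2-TZVP//B3LYP-D3(BJ)/def2-SVP in the gas phase of the exo meta path lies 1.6 kcal/mol above that of the endo ortho path. The series as a whole shows a range of 1.9 kcal/mol between the lowest and the highest value of the barrier in electronic energy above the separated molecules at ωB97M-V/def2-TZVP//B3LYP-D3(BJ)/def2-SVP in the gas phase in the series.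

Next, the transition states themselves. The bond orders are of Wiberg's kind, in the IAO basis and the charges are IAO charges, at B3LYP-D3(BJ)/def2-SVP. How far have the new bonds come? The transition state is early in all four paths. The two forming bonds have made 37% of their change in bond order on average at the transition state of the exo meta path, and the two forming bonds have made 36% of their change in bond order on average at the transition state of the exo ortho path. The two forming bonds have made 35% of their change in bond order on average at the transition state of the endo ortho path, and the two forming bonds have made 39% of their change in bond order on average at the transition state of the endo meta path.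

Do the two new bonds of a path keep pace with each other? In rising order of the synchronicity at the transition state: the endo ortho path, 0.54; the exo ortho path, 0.68; the endo meta path, 0.83, and the exo meta path, 0.85, about the same. In the two ortho paths C1-C5 and C2-C9 are the new bonds. At the transition state of the exo ortho path, C1-C5 is less advanced than C2-C9, and at the transition state of the endo ortho path, C2-C9 is further along than C1-C5.

What do the charges look like on the two carbons of the aldehyde-bearing molecule? C5 and C9 come to a charge of -0.21 e on C5 at the transition state of the exo meta path and a charge of -0.12 e on C9. Those two carbons show a charge of -0.23 e on C5 at the transition state of the exo ortho path and a charge of -0.10 e on C9. Next come a charge of -0.23 e on C5 at the transition state of the endo ortho path and a charge of -0.09 e on C9. Then come a charge of -0.21 e on C5 at the transition state of the endo meta path and a charge of -0.12 e on C9.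

What lies at the end of each path? In rising order of the reaction energy in electronic energy between the separate, relaxed molecules of the two sides at ωB97M-V/def2-TZVP//B3LYP-D3(BJ)/def2-SVP in the gas phase: the endo ortho path, -31.4 kcal/mol, and the exo ortho path, -31.0 kcal/mol, and the exo meta path, -30.8 kcal/mol, about the same; the endo meta path, -29.7 kcal/mol.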